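Two bonds have to be made in `C[C:4](C)=[S+:7][O-:9].CCC[C:5]#[C:1]C>>CCC[C:5]1=[C:1](C)[C:4](C)(C)[S:7][O:9]1`, C4-C1 and O9-C5, while the multiple bonds C4-S7 and C1-C5 each give up one bond. As drawn, from left to right, this step is a 1,3-dipolar cycloaddition of a sulfine (a thiocarbonyl oxide) to an alkyne. The sulfine `C[C:4](C)=[S+:7][O-:9]` carries two methyl groups on C4, which is joined by a double bond to S7; S7 bears the formal positive charge and is singly bonded to O9, which bears the formal negative charge. Its partner, the internal alkyne `CCC[C:5]#[C:1]C`, has C1 and C5 joined by the triple bond, with a methyl group on C1 and a propyl chain on C5. The termini of the sulfine unit are C4 and O9: C4 pairs with the methyl-bearing carbon C1, and O9 with the propyl-bearing carbon C5. The product `CCC[C:5]1=[C:1](C)[C:4](C)(C)[S:7][O:9]1` holds a new five-membered ring of C5, C1, C4, S7 and O9, in which C4 is a saturated carbon with two methyl groups, S7 and O9 are neutral, and C5 bears O9 and the propyl chain at one end of the ring double bond, with C1 bearing the methyl group and C4 at the other. Geometries from B3LYP-D3(BJ)/def2-SVP; on them electronic energies in the gas phase, barriers from the complex of the two partners. This step's barrier reads 27.3 kcal/mol at B3LYP/def2-SVP and 23.6 kcal/mol at B3LYP-D3(BJ)/def2-SVP, a move by -3.7 kcal/mol. In its class 50 steps are computed alike, median move -2.9 kcal/mol; the middle eight tenths reach from -4.0 kcal/mol to -1.4 kcal/mol: this step lies inside that span. Take what B3LYP/def2-SVP gives for the barrier of a next step computed alike, add the class's median, and the result estimates the B3LYP-D3(BJ)/def2-SVP barrier within an allowance of 1.5 kcal/mol: eight of ten or more of the counted steps lay inside. Before anything is added, this step's two barriers stand 3.7 kcal/mol apart; after the median is added the sum, 24.4 kcal/mol, stands 0.8 kcal/mol away, within the allowance. The 50 steps counted include this step.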